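The groups at the reacting atoms can be read off the reaction as drawn: `O=[C:9]1[O:8][CH2:1][CH:3]=[CH:4][C@H:6]1c1ccccn1>>O=[C:9]=[O:8].c1ccc(/[CH:6]=[CH:4]/[CH:3]=[CH2:1])nc1`. The step drawn here, read from left to right, is a retro-hetero-Diels-Alder loss of carbon dioxide from a 3,6-dihydro-2-pyranone to a diene. The reactant is a six-membered cyclic ester whose ring runs from C9 through O8, C1, C3, C4 and C6 and back to C9. Its one substituent besides hydrogen and the carbonyl oxygen is a pyridine ring on C6, joined through the pyridine carbon next to the ring nitrogen. C6 also carries one hydrogen and is drawn as a stereocentre. Its ring neighbours are C4, an alkene carbon, and C9, the carbonyl carbon. C9 bears the carbonyl oxygen and is also bonded to O8, the ester oxygen of the ring. O8 links C9 to C1. C1 is a methylene carbon with two hydrogens, and it stands between O8 and C3. C3 and C4 each carry one hydrogen and share the ring double bond. C1, C3, C4 and O8 therefore bear no substituent of their own, and the pyridine ring stands on C6, next to both C4 and C9.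

In this step two bonds break, C6-C9 and C1-O8, and the ring comes apart at both places, leaving two molecules. No new bond joins atoms that were unconnected in the reactant. One fragment holds C9, O8 and the carbonyl oxygen. O8-C9 rises to a double bond, and this fragment leaves as carbon dioxide. The other fragment keeps the four-carbon chain C1, C3, C4, C6. C3-C1 rises to a double bond and C6-C4 rises to a double bond, while C4-C3 drops to a single bond. The ring double bond of the reactant has thus become the central single bond of a diene. That diene ends in a methylene group at C1 and carries the pyridine ring at C6, and it is drawn trans across C6-C4. C6 is no longer a stereocentre in the product. The pyridine ring itself stays as it was drawn in the reactant.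

Energies are electronic, at B3LYP-D3(BJ)/def2-SVP in the gas phase, counted from the minimum at the reactant end of the path; how far a bond has come means the share made of its change in Wiberg bond order between the path's two ends. This step's barrier is 35.6 kcal/mol and its reaction energy -7.1 kcal/mol. The saddle point in numbers: C6-C9 1.87 Å (bond order 0.53) and C1-O8 2.07 Å (bond order 0.33). On the mean the two breaking bonds have come 54% of their way at the saddle point; the 409 steps of its class computed alike show a median of 53%, eight of ten between 50% and 56%: this step lies inside that span. Up to a reaction energy of -0.4 kcal/mol, their median, these steps make up the half with the lower reaction energies, with saddle points at a median of 53%; the other half at 54%: in this class the two halves do not part clearly; this step is of the half with the lower reaction energies. Taken class by class, 87 classes computed alike: the classes' saddle points lie at a median of 27% in the third with the most downhill median reaction energies (-107.9 kcal/mol to -31.5 kcal/mol), 39% in the middle third, 51% in the third at the uphill end (-9.5 kcal/mol to +39.7 kcal/mol); this step's class, at -0.4 kcal/mol, belongs to the last third; for related steps textbooks know this direction, the more downhill the earlier the saddle point, as the Hammond postulate. Of every 100 steps of this step's class 0 have the bond in C6-C9's place further along at the saddle point, 100 the one in C1-O8's place, and in 0 the two are level or no call can be made; in this step C1-O8 is the further along.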